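Exam question: for the step `C1CC1[C:5]#[N+:3][O-:4].CCOC(=O)[C:1]#[CH:6]>>CCOC(=O)[c:1]1[c:5](C2CC2)[n:3][o:4][cH:6]1`, how high is the barrier, how long are the two forming bonds at the transition state, and how far along the path does that transition state stand?

The forecaster reasoned from the structures alone that two pi bonds would be traded for two sigma bonds, and it judged that the net driving force would be large. As drawn, from left to right, this step is a 1,3-dipolar cycloaddition of a nitrile oxide to an alkyne. Partner A is `[O-:4][N+:3]#[C:5]C1CC1`, which bears N3, O4 and C5, and partner B is `[CH:6]#[C:1]C(=O)OCC`, which bears C1 and C6.

In partner A the cyclopropyl ring stands on C5, and C5 is triply bonded to N3, which carries O4. As drawn, O4 bears the formal negative charge and N3 the formal positive charge. In partner B the ester group stands on C1, and C6 is the terminal carbon of the triple bond, bearing a hydrogen. Two bonds form, C5-C1 and O4-C6, so a ring of five atoms closes in the product. In that ring the ester group stands on C1, next to the cyclopropyl-bearing C5, and C6 keeps its hydrogen next to O4. The cyclopropyl ring and the ester group come through the step intact as drawn.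

The forecaster reasoned that the ester would make C6 the more electron-poor end of the triple bond, and it mistook C5 for the nucleophilic end of the dipole, which in a nitrile oxide is the oxygen. From that mistaken premise it judged that joining C5 to C1 would fall short of the best electronic match, and that this orientation should carry a somewhat higher barrier than the alternative one. The cyclopropyl group was thought to enrich the dipole carbon slightly. The forecaster reasoned that bringing two molecules together at the standard state would add an entropic cost to the free energy. The forecaster concluded that the transition state should sit well before the product and be early, and it expected both forming bonds to be long. The forecaster expected C5-C1 to be the shorter of the two partial bonds, and it reasoned that the pull of C6 on the oxygen would keep O4-C6 only moderately longer.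

Now the calculation. The path has a single stage. How long are the forming bonds at the saddle point? The optimised structure has C5-C1 at 2.28 Å at the transition state. The forecast of 2.20 Å for C5-C1 came out 0.08 Å too short, which counts as a hit. For the carbon-oxygen contact, the same structure has O4-C6 at 2.19 Å. The forecast of 2.35 Å for O4-C6 came out 0.16 Å too long. The guess that C5-C1 would be the shorter of the two partial bonds did not hold. The product has C5-C1 at 1.44 Å at the product end of the path and O4-C6 at 1.33 Å.

How far have the bonds come at the saddle point? Charges are IAO charges and bond orders are Wiberg bond orders in the IAO basis, at B3LYP-D3(BJ)/def2-SVP. The bond order of C5-C1 at the transition state, 0.22, and that of O4-C6, 0.25, are about the same. Among the bonds already present in the partners, the same point shows an N3-O4 bond order of 1.39 at the transition state, a C5-N3 bond order of 2.14 and a C1-C6 bond order of 2.55. C5-C1 has made 19% of its change in bond order, and O4-C6 has made 20% of its change in bond order. O4-C6 and C5-C1 are about equally far along at the transition state, with a synchronicity of 0.97 at the transition state. The two forming bonds have made 19% of their change in bond order on average at the transition state. The blind forecast that the transition state would be early holds: the saddle point is early.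

What remains is the energy of the step. Unless the sentence names something else, read every energy as free energy (harmonic, 1 M) at B3LYP-D3(BJ)/def2-TZVP on geometries from B3LYP-D3(BJ)/def2-SVP in the gas phase and every barrier as measured from the separated molecules. What do the frontier orbitals of the separated partners offer? The gap from the HOMO of partner A to the LUMO of partner B at B3LYP-D3(BJ)/def2-SVP, 5.2 eV, is smaller than the gap from the HOMO of partner B to the LUMO of partner A at B3LYP-D3(BJ)/def2-SVP, 8.2 eV. On charge flow, partner A has given up 0.07 e of charge at the transition state, and partner B has taken up 0.07 e of charge at the transition state. Reaching the geometry of the saddle point costs each partner energy. The electronic distortion energy of partner B at B3LYP-D3(BJ)/def2-SVP in the gas phase, 5.7 kcal/mol, is smaller than that of partner A, 16.2 kcal/mol. The distorted partners then meet with an electronic interaction energy of -16.5 kcal/mol between the two distorted partners at the transition state at B3LYP-D3(BJ)/def2-SVP in the gas phase.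

For the step as a whole, the calculation arrives at a reaction energy of -65.8 kcal/mol at B3LYP-D3(BJ)/def2-TZVP//B3LYP-D3(BJ)/def2-SVP in the gas phase, in free energy (harmonic, 1 M), between the separate, relaxed molecules of the two sides. The first figure for the climb is a barrier of 5.3 kcal/mol at B3LYP-D3(BJ)/def2-SVP in the gas phase, in electronic energy, above the separated molecules. The figure the question asks for is a barrier of 19.4 kcal/mol at B3LYP-D3(BJ)/def2-TZVP//B3LYP-D3(BJ)/def2-SVP in the gas phase, in free energy (harmonic, 1 M), above the separated molecules. The blind forecast of 26.0 kcal/mol for the barrier in free energy (harmonic, 1 M) above the separated molecules at B3LYP-D3(BJ)/def2-TZVP//B3LYP-D3(BJ)/def2-SVP in the gas phase came out 6.6 kcal/mol too high. For steps much like this one the more reliable ωB97M-V/def2-TZVP puts the reaction energy about 9 kcal/mol lower than B3LYP-D3(BJ)/def2-TZVP does, which would make it about -75 kcal/mol in free energy for this step.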